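The isopropyl member: `O=[C:2]=[CH:5]Cl.CC(C)[CH:8]=[O:1]>>CC(C)[C@H:8]1[C@@H:5](Cl)[C:2](=O)[O:1]1`. The cyclopropyl member: `O=[C:2]=[CH:5]Cl.C1CC1[CH:8]=[O:1]>>O=[C:2]1[C@H:5](Cl)[C@H:8](C2CC2)[O:1]1`. As drawn, from left to right, either reaction is a [2+2] cycloaddition of a ketene with a carbonyl compound to a beta-lactone.

The one change between the two structures is the group bonded directly to C8, an atom that gains a bond in the reaction: the isopropyl member carries an isopropyl group there, the cyclopropyl member a cyclopropyl group. Both members share the same ketene, chloroketene, in which C2 is double-bonded to its oxygen and to C5, and C5 bears one hydrogen and the chlorine. The other molecule is in each case an aldehyde, with one hydrogen on C8 and a double bond from C8 to O1. In both reactions the C5-C8 bond forms and the C2-O1 bond forms. C5-C2 drops to a single bond, and C8-O1 drops to a single bond. Each product is a beta-lactone with the four-membered ring O1, C2, C5, C8; C2 is the ring carbonyl carbon, and C5 holds the chlorine.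

For either member a barrier is the height above the separated molecules; no structure is optimised anew in the solvent model: the geometries are the gas-phase ones; no lower barrier is named where the two lie within 1.0 kcal/mol; the barriers are given in electronic energy, all of them at B3LYP-D3(BJ)/def2-SVP. For the isopropyl member the barrier in the gas phase is 13.3 kcal/mol, for the cyclopropyl member it is 14.5 kcal/mol, a gap of 1.2 kcal/mol with the isopropyl member as the lower. The isopropyl member's barrier stands at 14.0 kcal/mol and the cyclopropyl member's at 12.9 kcal/mol in a conductor-like polarizable continuum model of acetonitrile; the gap is 1.1 kcal/mol, and the lower barrier is the cyclopropyl member's. With the change of medium the isopropyl member's barrier moves by +0.7 kcal/mol and the cyclopropyl member's by -1.6 kcal/mol; the gap between the two, counted as the cyclopropyl member's barrier less the isopropyl member's, changes from +1.2 kcal/mol to -1.1 kcal/mol, by 2.3 kcal/mol. Over 455 counted pairs, made of 355 reactions of this class, a single barrier moves by a median of 0.9 kcal/mol, the gap of a pair by a median of 0.7 kcal/mol, signs left aside; eight of ten gaps stay within 1.5 kcal/mol; of the 332 pairs whose gap is called in the gas phase, the order in the conductor-like model of acetonitrile is the same in 306, the reverse in 5 and too close to call in 21; this pair is among those counted. Turning to a further pair of the class, the gap in the conductor-like model of acetonitrile is usually found within 1.5 kcal/mol of the gap in the gas phase; against a gap's 0.7 kcal/mol, a barrier's own median move is 0.9 kcal/mol: more, but not twice as much; these numbers leave aside how near the continuum model comes to the truth. Here the gap moves by 2.3 kcal/mol, which is beyond the allowance of 1.5 kcal/mol; the pair's order turns: the isopropyl member has the lower barrier in the gas phase, the cyclopropyl member in the conductor-like model of acetonitrile.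

How often such an estimate holds was counted on some computed cases of the class; for further cases it may hold less often.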